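Which bonds have to be made and broken among the named atoms of `C[Se@:1](=[O:9])[C:4]1([CH2:5]c2ccccc2)CCC1>>C[Se:1][OH:9].c1ccc([CH:5]=[C:4]2CCC2)cc1`?

As drawn, from left to right, this step is a selenoxide syn elimination. Two bonds break and one forms: H5-C5 breaks, C4-Se1 breaks, and the new bond H5-O9 forms.

What stands at these atoms in the reactant, `C[Se@:1](=[O:9])[C:4]1([CH2:5]c2ccccc2)CCC1`? Se1 is a stereocentre with three partners: a methyl group, O9 by a double bond, and C4. C4 is a member of a four-membered carbon ring, and its remaining partner, outside that ring, is C5. C5 is a methylene carbon that carries a phenyl group and H5 with its second hydrogen.

What comes out of the step? Two molecules leave it. The smaller, `C[Se:1][OH:9]`, has Se1 bound to the methyl group and to O9, and O9 bound to the former H5; Se1-O9 drops to a single bond. The other, `[CH:5](=[C:4]1CCC1)c1ccccc1`, is a hydrocarbon in which C5-C4 rises to a double bond, with the phenyl group and one hydrogen on C5 and the four-membered ring ending at C4.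

The structures are the gas-phase ones throughout, and a solvent model is laid on them in single-point calculations; barriers are heights above the reactant at its lowest located minimum; the barriers told here are electronic energies, all at B3LYP-D3(BJ)/def2-SVP. For this step a barrier of 18.3 kcal/mol in the gas phase stands beside one of 20.6 kcal/mol in a conductor-like polarizable continuum model of acetonitrile; that makes a shift of +2.3 kcal/mol. With 134 steps of this class counted, this change of medium moves the barrier by +2.1 kcal/mol in the median; +0.8 kcal/mol to +3.0 kcal/mol covers eight of ten steps; this step, itself counted, lies within that span. With a further step of the class in view, the estimate of the barrier in the conductor-like model of acetonitrile is the value in the gas phase plus 2.1 kcal/mol; that estimate has a margin of 1.3 kcal/mol (so far does the span reach from its median); such a margin leaves the continuum model's own error aside; at 1.3 kcal/mol the margin is over half of the median's 2.1 kcal/mol: the rule says which way the barrier shifts rather than how far. For the step at hand, 18.3 kcal/mol plus 2.1 kcal/mol gives 20.4 kcal/mol, while the conductor-like model of acetonitrile gives 20.6 kcal/mol, so that 0.2 kcal/mol lies between the two, inside the margin; without the 2.1 kcal/mol of the rule the gap is 2.3 kcal/mol. B3LYP-D3(BJ)/def2-SVP puts this step's gas-phase barrier too low: on the same geometries ωB97M-V/def2-TZVP gives 25.8 kcal/mol.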